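`O=[S:2]1(=O)[CH2:6][CH:8]=[CH:5][C:4](c2cccc(Cl)c2)=[CH:9][CH2:3]1`

S2 carries two oxygens, each drawn doubly bonded, and its other two bonds go to the methylene carbons C6 and C3. Both methylene carbons bear only hydrogen beyond their bond to sulfur and their one bond to the next ring carbon. Beside them stand C8 and C9, each with one hydrogen. C8 is double-bonded to C5 and C9 to C4, and a single bond joins C5 and C4. C4 carries the aryl group, a phenyl ring with chlorine meta to the point of attachment, and C5 bears one hydrogen. Counting round, S2, C6, C8, C5, C4, C9 and C3 make a seven-membered ring. The substitution is one-sided: from S2 the way to C4 runs through C3 and C9 in one direction, and through C6, C8 and C5 in the other. The step as drawn: `O=[S:2]1(=O)[CH2:6][CH:8]=[CH:5][C:4](c2cccc(Cl)c2)=[CH:9][CH2:3]1>>O=[S:2]=O.Clc1cccc(/[C:4](=[CH:5]/[CH:8]=[CH2:6])[CH:9]=[CH2:3])c1`. As drawn, from left to right, this step is a cheletropic loss of sulfur dioxide from a 2,7-dihydrothiepine 1,1-dioxide to a hexa-1,3,5-triene whose middle double bond is cis along the chain. Two bonds break, C6-S2 and C3-S2, and S2 leaves with both its oxygens as `O=S=O`. The six carbons open into the chain of `[CH2:6]=[CH:8]/[CH:5]=[C:4](\[CH:9]=[CH2:3])c1cccc(Cl)c1`: C6-C8 rises to a double bond, C5-C4 rises to a double bond, C9-C3 rises to a double bond, and C8-C5 and C4-C9 each drop to a single bond. C6 and C3 are now terminal methylene carbons, and C4, with its aryl group, belongs to the middle double bond, C5-C4. One level throughout, B3LYP-D3(BJ)/def2-SVP, geometries and harmonic frequencies included; 298.15 K, an ideal gas at 1 atm; in this class one molecule passes through the saddle point; each barrier is taken from the reactant at its lowest located minimum. Zero-point energy, thermal enthalpy and entropy all change on the way up; the first two changes, and minus the temperature times the third, make the electronic barrier a free energy of activation. A correction of -3.8 kcal/mol leads from this step's barrier of 20.1 kcal/mol in electronic energy to 16.3 kcal/mol in free energy. Taken alone the entropy term amounts to -1.7 kcal/mol; with one molecule, translation is kept and rotation nearly so, and what changes is vibration. -4.0 kcal/mol is the median correction over 109 of the class's steps, and -4.7 kcal/mol to -3.1 kcal/mol holds four in five of them; the step told here lies inside that range. Taking 4.0 kcal/mol off the electronic barrier of each of these steps gave the one in free energy to within 0.9 kcal/mol in at least four cases in five: the margin to keep. Checked on this step itself: 16.1 kcal/mol from the rule, 16.3 kcal/mol from the calculation, a distance of 0.2 kcal/mol, inside the margin. On the same geometries the more reliable ωB97M-V/def2-TZVP gives this step an electronic barrier of 37.3 kcal/mol.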